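Exam question: follow the step `C[C:6](=[O:2])/[C:3](C1CCC1)=[C:4](/C)[CH3:1]>>C/[C:6]([OH:2])=[C:3](\C1CCC1)[C:4](C)=[CH2:1]` along its path from the reactant end to the product end, and state where its transition state lies and how high its barrier stands.

Start with the reactant, `C[C:6](=[O:2])[C:3](=[C:4](C)[CH3:1])C1CCC1`. C6 is the carbonyl carbon: it is double-bonded to O2 and carries a methyl group. Its other neighbour, C3, bears a cyclobutyl ring of four carbons and is double-bonded to C4. C4 carries two methyl groups, and one of them is C1, the carbon that holds H1. In the product, `[CH2:1]=[C:4](C)/[C:3](=[C:6](/C)[OH:2])C1CCC1`, the former H1 stands on O2, C6 is double-bonded to C3, and C4 is double-bonded to C1. The drawn chain runs from C1 through C4 and C3 and C6 to O2, and H1 stands on one end of it in the reactant and on the other end in the product. The cyclobutyl ring on C3 and the methyl group on C6 take no part in the drawn bond changes.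

As drawn, from left to right, this step is a [1,5] sigmatropic shift of hydrogen from a methyl group, cis to the carbonyl group, to the oxygen of an enone or enal, giving a dienol.

Comparing the two drawings, H1-C1 breaks and H1-O2 forms. In the same step C1-C4 rises to a double bond and C3-C6 rises to a double bond, and C4-C3 drops to a single bond and C6-O2 drops to a single bond.

The setting, unless another is named: electronic energy, B3LYP-D3(BJ)/def2-SVP, the gas phase, with a barrier measured from the minimum at the reactant end of the path. By bond order is meant the Wiberg bond order in the IAO basis, by charge the IAO charge. Along the path the bonds change in one stage.

The atom to watch on the way up is H1, with its two neighbours O2 and C1. The point at 24% of the stretch of the path in which the bonds change has an electronic energy at B3LYP-D3(BJ)/def2-SVP in the gas phase of 16.2 kcal/mol above the minimum at the reactant end of the path, with 1.54 Å for H1-O2 (bond order 0.14), 1.14 Å for H1-C1 (0.75).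

Where does the transition state lie? The transition state comes at 41% of the stretch of the path in which the bonds change.

How high is the barrier? The path has a barrier that comes to 24.6 kcal/mol above the minimum at the reactant end of the path, in electronic energy at B3LYP-D3(BJ)/def2-SVP in the gas phase. Beside it stands a barrier that comes to 28.6 kcal/mol above the minimum at the reactant end of the path, in electronic energy at ωB97M-V/def2-TZVP//B3LYP-D3(BJ)/def2-SVP in the gas phase.

Is the transition state early, central or late? At the transition state the two forming and breaking bonds stand, on average, at 54% of their change in bond order; under 40% counts as early and over 60% as late, so it is central; the per cent of the stretch measures something else, the place on the way.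

Beyond the transition state, H1 is again the atom to look at, between O2 and C1. The point at 73% of the stretch of the path in which the bonds change has an electronic energy at B3LYP-D3(BJ)/def2-SVP in the gas phase of 15.8 kcal/mol above the minimum at the reactant end of the path, with 0.99 Å for H1-O2 (bond order 0.73), 1.75 Å for H1-C1 (0.11).

The path goes on beyond the point at 73% of that stretch: the energy there is still 6.5 kcal/mol above the minimum at the product end of the path. The calculation finds a reaction energy of 9.3 kcal/mol between the minima at the two ends of the path, in electronic energy at B3LYP-D3(BJ)/def2-SVP in the gas phase.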